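Student: Which bonds have to be made and which broken in `O=c1o[cH:1][c:3](C(F)(F)F)[cH:5][cH:2]1.CN(C)C(=O)[C:4]#[CH:8]>>CN(C)C(=O)[C:4]1=[CH:8][C@@H:2]2C(=O)O[C@H:1]1[C:3](C(F)(F)F)=[CH:5]2`?

Tutor: The bonds to be made are C2-C8 and C1-C4, two new bonds, and no bond breaks as drawn. As drawn, from left to right, this step is a Diels-Alder reaction of a 2-pyrone with an alkyne. On the left stands the pyrone `O=c1[cH:2][cH:5][c:3](C(F)(F)F)[cH:1]o1`, a six-membered ring of one oxygen, one carbonyl carbon and four further carbons. Going round from the ring oxygen, those four are C1, C3, C5 and C2, and C2 is bonded to the carbonyl carbon. C1, C5 and C2 each carry a hydrogen, and C3 carries the trifluoromethyl group. Its partner, `[CH:8]#[C:4]C(=O)N(C)C`, is a terminal alkyne: C8 carries a hydrogen, and C4 carries the dimethylamide group. On the right stands `CN(C)C(=O)[C:4]1=[CH:8][C@H:2]2[CH:5]=[C:3](C(F)(F)F)[C@@H:1]1OC2=O`, a bicyclic lactone with C1 and C2 as its bridgeheads. Three bridges of two atoms each link them: C4 and C8, C3 and C5, and the ring oxygen with the carbonyl carbon. C1-C4 joins the ring carbon bonded to oxygen to the alkyne carbon with the dimethylamide group. C2-C8 joins the ring carbon next to the carbonyl carbon to the alkyne carbon with the hydrogen. C3-C1 drops to a single bond, and C2-C5 drops to a single bond. C5-C3 rises to a double bond. C8-C4, a triple bond on the left, is a double bond on the right.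

Electronic energies in the gas phase are used throughout; one set of geometries, optimised at B3LYP-D3(BJ)/def2-SVP, serves both levels; by reaction energy is meant the difference between the separate, relaxed molecules of the two sides. From M06-2X/def2-TZVP to ωB97M-V/def2-TZVP this step's reaction energy goes from -37.2 kcal/mol to -42.0 kcal/mol: a shift of -4.8 kcal/mol. In this class, with 389 steps counted, the shift has a median of -4.9 kcal/mol, eight of ten from -5.9 kcal/mol to -4.3 kcal/mol; this step, one of those counted, lies inside that span. For a further step of this class, the class's rule gives its reaction energy at ωB97M-V/def2-TZVP as the one at M06-2X/def2-TZVP less 4.9 kcal/mol, allowing 1.0 kcal/mol, that span's farthest reach from its median; the margin tells how well the one level can stand in for the other in this class, not how accurate either is. Worked on this step, -37.2 kcal/mol less 4.9 kcal/mol makes -42.1 kcal/mol; the value computed at ωB97M-V/def2-TZVP is -42.0 kcal/mol, a gap of 0.1 kcal/mol, inside the margin.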